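Which bonds have to change in `FC(F)(F)C[C:5]#[CH:6].C[BH:4]C>>C[B:4](C)/[CH:6]=[CH:5]/CC(F)(F)F`, and what does the calculation make of this step?

The bonds to make are C6-B4 and C5-H4, and the bond to break is B4-H4. As drawn, from left to right, this step is a hydroboration of an alkyne by a free monomeric borane, boron and hydrogen adding to one side over four centres.

Now take each molecule in turn. On the left stands `[CH:6]#[C:5]CC(F)(F)F`, a terminal alkyne with a chain of four carbons. Its triple bond joins C6 and C5. C6 is the end carbon of the chain and carries one hydrogen. C5 carries a methylene group, and that methylene group carries a trifluoromethyl group. Beside it stands `C[BH:4]C`, dimethylborane, in which B4 holds two methyl groups and the hydrogen H4.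

On the right stands `C[B:4](C)/[CH:6]=[CH:5]/CC(F)(F)F`, one molecule that contains every atom of both partners. In it B4 is bonded to C6, and H4, which passes from B4, is bonded to C5. C6-C5 is drawn there as a double bond. C6 bears the dimethylboryl group and one hydrogen, while C5 bears the former H4 and the methylene group. Across that double bond, B4 and the methylene group are drawn trans to each other, and B4 and H4 are drawn cis.

One set of geometries, optimised at B3LYP-D3(BJ)/def2-SVP, serves both levels; a reaction energy is the difference between the separate, relaxed molecules of the two sides; the comparison is of electronic energies in the gas phase. The reaction energy of this step is -55.9 kcal/mol at B3LYP-D3(BJ)/def2-SVP, -51.7 kcal/mol at B3LYP-D3(BJ)/def2-TZVP: a shift of +4.2 kcal/mol. Over 104 counted steps of this class, the shift has a median of +4.4 kcal/mol, eight of ten from +4.0 kcal/mol to +5.3 kcal/mol; among those counted, this step lies inside that span. On a further step of the class, add 4.4 kcal/mol to its reaction energy at B3LYP-D3(BJ)/def2-SVP to estimate the one at B3LYP-D3(BJ)/def2-TZVP, usually to within 0.9 kcal/mol (how far that span reaches from its median); such a margin covers the move from one level to the other and says nothing of the error left at the second. Applied to this step, the rule turns -55.9 kcal/mol into -51.5 kcal/mol (plus 4.4 kcal/mol); the value computed at B3LYP-D3(BJ)/def2-TZVP is -51.7 kcal/mol, a gap of 0.2 kcal/mol, inside the margin.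

How often such an estimate holds was counted on some computed cases of the class; for further cases it may hold less often.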